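I write the step down: `C[C@H]1[C@H](O)[C@](C)(C=C)[CH2:5][C@@H:6]([C@@]2([C@H](C)CC[C@@]31C/C(=C\c1ccc(OC)cc1)C(=O)[C@H]32)C)[O:2][C:8](=[O:1])C>>C[C@@]12[C@H](C)CC[C@]3([C@@H](C)[C@H](O)[C@@](C=C)(C)/[CH:5]=[CH:6]/2)[C@H]1C(/C(=C/c1ccc(cc1)OC)C3)=O.[O:2]=[C:8]([OH:1])C`. O1-H5 has to form. C6-O2 has to break, and C5-H5 has to break. In kind, the step is a loss of acetic acid from an acetate. Now I read the atoms. C6 carries the acetate oxygen O2. C8 is the acetate carbon, and O1 is its carbonyl oxygen. C5 is the ring neighbour of C6 and carries two hydrogens, H5 among them. In the product the former H5 sits on O1, and O2 is the carbonyl oxygen of C8. I fix the rest of the drawing too. C8-O1 falls to a single bond. O2-C8 becomes double. C5-C6 rises to a double bond. That gives me my questions. How far is O2 from C6 in the transition structure? Where does H5 stand between C5 and O1? What has happened inside the acetate unit and between the two ring carbons? How high does the barrier lie, and where does the step finish?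

I begin with the reactant, which has a C6-O2 distance of 1.45 Å at the path's reactant end and a C5-H5 distance of 1.09 Å at the reactant end. The saddle point shows lengths of 1.32 Å for O1-H5 and 2.15 Å for C6-O2 and 1.29 Å for C5-H5. The acetic acid on the product side has an O1-H5 length of 0.98 Å at the path's end. Lengths alone are my first measure, and I add bond orders next: Wiberg bond orders are those of GFN2-xTB. The two breaking bonds show a C6-O2 bond order of 0.22 in the transition structure and a C5-H5 bond order of 0.47. The forming bond shows an O1-H5 bond order of 0.35. Inside the acetate unit I find a C8-O1 bond order of 1.39 and an O2-C8 bond order of 1.52. The two ring carbons show a C5-C6 bond order of 1.40. That settles the geometry, and I turn to the energy. Behind both energies and geometries stands OrbMol v2, a neural network potential. The potential approximates ωB97M-V in def2-TZVPD. The electronic energies were corrected by a small network taught on like steps at the potential's target DFT level. I take one convention for all of it: counting starts at the reactant-side minimum, in gas-phase free energy (298 K and 1 atm, low modes treated after Grimme). The calculation puts the climb at a 41.3 kcal/mol barrier. For the product side I get a reaction energy that comes to 15.2 kcal/mol, from the first minimum to the last, the products staying together as one complex. One starting conformer underlies the barrier. The correction enters the electronic energy only, and the thermal terms are the potential's own.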